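The five-membered carbon ring of `C[Si](C)(C)O[C:9]1=[CH:7][CH:5]=[CH:2][C@@H:8]1[SiH3:6]` carries two substituents on neighbouring atoms. The silyl group, with its silicon labelled Si6, stands on C8, the one saturated ring carbon, which also bears a hydrogen. On one side of C8 lies C9, which carries the trimethylsilyloxy group and is double-bonded to C7. On the other side lies C2, which bears a hydrogen and is double-bonded to C5. The silyl group thus has two ring neighbours to move to, one with the oxygen substituent and one with a hydrogen.

Path 2 takes it to the oxygen-bearing carbon: `C[Si](C)(C)O[C:9]1=[CH:7][CH:5]=[CH:2][C@@H:8]1[SiH3:6]>>C[Si](C)(C)O[C@@:9]1([SiH3:6])[CH:7]=[CH:5][CH:2]=[CH:8]1`. Here Si6-C9 forms and Si6-C8 breaks. C8-C2 and C7-C5 rise to double bonds, while C9-C7 and C5-C2 drop to single bonds. In the product, `C[Si](C)(C)O[C:9]1([SiH3:6])[CH:7]=[CH:5][CH:2]=[CH:8]1`, C9 is the saturated ring carbon and bears both the oxygen and the silyl group.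

Path 1 takes it to the other neighbour: `C[Si](C)(C)O[C:9]1=[CH:7][CH:5]=[CH:2][C@@H:8]1[SiH3:6]>>C[Si](C)(C)O[C:9]1=[CH:8][C@@H:2]([SiH3:6])[CH:5]=[CH:7]1`. Here Si6-C2 forms and Si6-C8 breaks. C8-C9 and C5-C7 rise to double bonds, while C2-C5 and C7-C9 drop to single bonds. In the product, `C[Si](C)(C)O[C:9]1=[CH:8][C@@H:2]([SiH3:6])[CH:5]=[CH:7]1`, C2 is the saturated ring carbon, and C9 keeps its oxygen within a double bond to C8. Each path thus moves the silyl group across one ring bond and shifts both ring double bonds, and neither changes the bond from C9 to oxygen.

Three questions stand open. How far have the bonds to silicon changed at each transition state? How high is each barrier? What separates the two transition states?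

For the bond changes, the bond orders are of Wiberg's kind, in the IAO basis, at B3LYP-D3(BJ)/def2-SVP. Along the migration to C9, Si6-C9 has covered 58% of the way to its product bond order at the transition state of path 2, and Si6-C8 has covered 59% of the way to its product bond order. Along the migration to C2, Si6-C2 has covered 53% of the way to its product bond order at the transition state of path 1, and Si6-C8 has covered 50% of the way to its product bond order.

The heights of the two saddle points come next, and energies are given in electronic energy at ωB97M-V/def2-TZVP//B3LYP-D3(BJ)/def2-SVP in the gas phase, unless something else is named, and a barrier is counted from the reactant at its lowest located minimum. In the calculation, path 1 is favoured over path 2, of the paths computed: from path 1 to path 2 the barrier in electronic energy above the reactant at its lowest located minimum at ωB97M-V/def2-TZVP//B3LYP-D3(BJ)/def2-SVP in the gas phase goes up by 3.8 kcal/mol, from 14.5 kcal/mol to 18.3 kcal/mol.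

Where on each path does the transition state stand? The transition state is central in both paths. How much bond change has taken place there on each path? The mean share of their change in bond order that the two forming and breaking bonds have made at the transition state of path 2, 58%, is larger than that at the transition state of path 1, 51%. For the bond that both paths break, the share of its change in bond order that Si6-C8 has made at the transition state of path 1, 50%, is smaller than that at the transition state of path 2, 59%. And how evenly do the bonds change on the two paths? The synchronicity at the transition state of path 1, 0.97, and that at the transition state of path 2, 0.99, are about the same.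

The two products differ in where the silyl group ends up, which raises the question of how they compare with the reactant. The reaction energy in electronic energy between the separate, relaxed molecules of the two sides at ωB97M-V/def2-TZVP//B3LYP-D3(BJ)/def2-SVP in the gas phase on path 2, 9.8 kcal/mol, is higher than that on path 1, 0.0 kcal/mol. The geometry optimisation has its own pair of barriers: the barrier in electronic energy above the reactant at its lowest located minimum at B3LYP-D3(BJ)/def2-SVP in the gas phase on path 2, 19.9 kcal/mol, is higher than that on path 1, 16.2 kcal/mol.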